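Notes to self on a fork that begins with one pair of reactants: `O=[CH:8][CH3:2]` and `CC(C)(N)[CH:1]=[CH2:3]`. Reading the drawings first. In the aldehyde, C8 is the carbonyl carbon; it carries the oxygen, the hydrogen H8 and the methyl carbon C2, and H2 is one of the hydrogens on C2. In the alkene, C3 is the terminal methylene carbon. C1 is the inner alkene carbon, bonded to a quaternary carbon that holds two methyl groups and an amino group.

Channel 1 is `O=[CH:8][CH3:2].CC(C)(N)[CH:1]=[CH2:3]>>O=[C:8]=[CH2:2].CC(C)(N)[CH2:1][CH3:3]`. C1-H8 forms and C3-H2 forms, while C8-H8 breaks and C2-H2 breaks. C2-C8 rises to a double bond and C1-C3 drops to a single bond. The products are `C=C=O` and `CCC(C)(C)N`, and the reacting atoms form a ring of six atoms at the transition state.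

Channel 2 is `C[CH:8]=O.CC(C)(N)[CH:1]=[CH2:3]>>CC(C)(N)[CH2:1][CH2:3][C:8](C)=O`. C1-H8 forms and C3-C8 forms, C8-H8 breaks, and C1-C3 drops to a single bond. There is one product, `CC(=O)CCC(C)(C)N`, and the reacting atoms form a ring of four atoms at the transition state. The methyl group of the aldehyde takes no part here.

What would one say from the structures alone? The forecaster reasoned that a six-membered arrangement with two hydrogens in flight is the geometry such group transfers like. It thought that the emerging carbon-carbon double bond next to the carbonyl would help the developing product. The forecaster argued that a four-membered arrangement would force poor orbital overlap, and that the quaternary carbon next to C1 would hinder the approach. It reasoned that such four-centre additions would carry very high barriers however much energy the product side gives back. The forecaster expected that channel 1 would have the lower barrier, with a clear gap to the other.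

Convention before any energy: barriers are counted from the separate reactants, each as the data set optimised it on its own; unless something else is named they are given in electronic energy, in the gas phase, at B3LYP-D3/TZVP. The energies are the RGD1 data set's own, at B3LYP-D3/TZVP; the set assigned each saddle point to its reaction with a trained classifier and reports no path followed from any of them at a DFT level; bond orders and charges are ours, at B3LYP-D3(BJ)/def2-SVP on the data set's geometries. On which barrier is which: the blind forecast that channel 1 would have the lower barrier does not hold: the barrier in electronic energy at B3LYP-D3/TZVP in the gas phase (above the separate reactants, each as the data set optimised it on its own) on channel 2, 47.5 kcal/mol, is lower than that on channel 1, 54.9 kcal/mol. For the size of the separation, the blind forecast of 15.0 kcal/mol for the gap by which channel 1 would lie below the other, both barriers taken in electronic energy at B3LYP-D3/TZVP in the gas phase (above the separate reactants, each as the data set optimised it on its own), came out 22.4 kcal/mol too large.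

As the verdict to keep in the notes, channel 2 has the lower barrier of the two channels told here, and the barrier in electronic energy at B3LYP-D3/TZVP in the gas phase (above the separate reactants, each as the data set optimised it on its own) of channel 2 lies 7.4 kcal/mol below that of channel 1. For the two product sides, the reaction energy in electronic energy at B3LYP-D3/TZVP in the gas phase (between the molecules of the two sides, each as the data set optimised it on its own) on channel 2, -30.6 kcal/mol, is lower than that on channel 1, -3.6 kcal/mol.

Now what sets the two saddle points apart. A definition is needed here: by bond order is meant the Wiberg bond order in the IAO basis, by charge the IAO charge, at B3LYP-D3(BJ)/def2-SVP on the data set's geometries. On position, the transition state is central in both channels. For the six-atom ring, on average the four forming and breaking bonds stand at 52% of their change in bond order at the transition state of channel 1, and among its bonds at the transition state of channel 1, C1-H8 is further along than C3-H2. On the breaking side of the same ring, at the transition state of channel 1, C2-H2 is less advanced than C8-H8. For the four-atom ring, on average the three forming and breaking bonds stand at 40% of their change in bond order at the transition state of channel 2. Its carbon-carbon bond stands out: at the transition state of channel 2, C1-H8 is less advanced than C3-C8, and at the transition state of channel 2, C8-H8 is less advanced than C3-C8. How evenly the bonds change is captured by one number per channel: the synchronicity at the transition state of channel 2, 0.65, is smaller than that at the transition state of channel 1, 0.87.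

Charges on the atoms that both channels share. For the transferred hydrogen, the charge on H8 at the transition state of channel 1, 0.08 e, and that at the transition state of channel 2, 0.07 e, are about the same. For the carbonyl carbon, the charge on C8 at the transition state of channel 2, 0.27 e, is more negative than that at the transition state of channel 1, 0.34 e. Does the charge on C8 go along with the barrier in this pair?

In this pair the lower barrier in electronic energy at B3LYP-D3/TZVP in the gas phase goes with the less positive charge on C8 at the transition state.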